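`C[C@H:8]1[CH:4]=[C:2](c2cc(F)cc(F)c2)[CH2:5][N:6]=[N:7]1`

Reading the drawing: C8 carries a methyl group and one hydrogen, and it is the one stereocentre in the ring. C4 carries a single hydrogen. C2 carries the aryl group, a phenyl ring with fluorine at both meta positions. C5 is a plain methylene with two hydrogens, bonded to N6. N6 and N7 carry no substituents at all. The step as drawn: `C[C@H:8]1[CH:4]=[C:2](c2cc(F)cc(F)c2)[CH2:5][N:6]=[N:7]1>>C/[CH:8]=[CH:4]\[C:2](c1cc(F)cc(F)c1)=[CH2:5].[N:6]#[N:7]`. As drawn, from left to right, this step is a retro-Diels-Alder loss of dinitrogen from a 3,6-dihydropyridazine to a diene.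

The starting ring has six members, in the order C8, C4, C2, C5, N6, N7. Two of its bonds are double, C4-C2 and N6-N7, and the other four are single. C8 and C5 are the two saturated ring carbons, and each is bonded to one nitrogen: C8 to N7, C5 to N6. The ring alkene lies between them, C4 on the side of C8 and C2 on the side of C5.

Two bonds break: C8-N7 and C5-N6. N6 and N7 leave the ring as `N#N`, and the double bond between them is now a triple bond. C8-C4 rises to a double bond, C2-C5 rises to a double bond, and C4-C2 drops to a single bond. The four carbons stay joined as an open chain. New in the diene `[CH2:5]=[C:2](/[CH:4]=[CH:8]\C)c1cc(F)cc(F)c1`: C5 is a terminal methylene, the aryl group sits on an inner carbon of the chain, C8 is no longer a stereocentre, and its methyl group stands cis to C2 across C8-C4 as drawn.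

Electronic energies in the gas phase, barriers from the reactant at its lowest located minimum; both levels on geometries from B3LYP-D3(BJ)/def2-SVP. From B3LYP/def2-SVP to B3LYP-D3(BJ)/def2-SVP this step's barrier goes from 14.4 kcal/mol to 13.7 kcal/mol: by -0.7 kcal/mol. For that change the class's median is -0.2 kcal/mol over 326 steps computed alike; eight of ten lie between -0.8 kcal/mol and +0.4 kcal/mol; this step lies inside that span. Between B3LYP/def2-SVP and B3LYP-D3(BJ)/def2-SVP the class's median move is small, -0.2 kcal/mol: on a next step of this class computed alike it is the allowance that counts: 0.6 kcal/mol around the barrier at B3LYP/def2-SVP with the median added, as in eight of ten or more of these steps. Held against this step: the sum, 14.2 kcal/mol, lies 0.5 kcal/mol from the barrier at B3LYP-D3(BJ)/def2-SVP, 13.7 kcal/mol: inside the allowance.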